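`COC(=O)[C:8]1=[C:1](OC(C)=O)[CH2:5][S:9](=O)(=O)[CH2:7]1`

A: The forecaster pictured the five-membered ring around S9 before anything else. The step is `COC(=O)[C:8]1=[C:1](OC(C)=O)[CH2:5][S:9](=O)(=O)[CH2:7]1>>COC(=O)[C:8]([C:1](OC(C)=O)=[CH2:5])=[CH2:7].O=[S:9]=O`. The step drawn here, read from left to right, is a cheletropic loss of sulfur dioxide from a 3-sulfolene to a diene.

B: Which bonds change in the drawing?

A: C5-S9 and C7-S9 break. C5-C1 and C8-C7 rise to double bonds, and C1-C8 drops to a single bond. The acetoxy group sits on C1 and the methyl ester on C8, while C5 and C7 are methylene ends.

B: What did that suggest for the height of the barrier?

A: The forecaster reasoned that the ring would have to stretch both carbon-sulfur bonds before the new double bonds were well formed. It expected a barrier mostly enthalpic in origin. The forecaster argued that the two groups would act only through conjugation with the forming diene. It expected the acetoxy donor and the ester acceptor to stabilize the transition state slightly. That should lower the barrier a little against a ring without those groups.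

B: And the two breaking bonds, with such unequal neighbours?

A: The forecaster reasoned that the unequal groups would make the breaking mildly uneven. It mistakenly thought the ester on C8 would stabilize developing odd-electron or negative character at C7 better than the donor would at C5 (by conjugation the ester can stabilize such character at C5, through C1-C8, but not at C7), so it expected C7-S9 to be the longer of the two. Both bonds should be stretched beyond a normal single bond, while neither should be fully separated.

B: What look did it give the transition state?

A: The forecaster judged that the bonds would be partly broken and the diene only partly developed, and it concluded that the transition state would be central.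

B: Now the calculation. How high is the step?

A: Energies are given in enthalpy at ωB97M-V/def2-TZVP//B3LYP-D3(BJ)/def2-SVP in the gas phase, unless something else is named, and a barrier is counted from the reactant at its lowest located minimum. For the whole step the calculation has a 16.8 kcal/mol reaction energy in enthalpy between the separate, relaxed molecules of the two sides at ωB97M-V/def2-TZVP//B3LYP-D3(BJ)/def2-SVP in the gas phase. The barrier in enthalpy above the reactant at its lowest located minimum in the gas phase, always with the saddle point and the minima on both sides as optimised at B3LYP-D3(BJ)/def2-SVP, comes to 20.1 kcal/mol at B3LYP-D3(BJ)/def2-SVP, 23.3 kcal/mol at B3LYP-D3(BJ)/6-31G(d), 33.6 kcal/mol at PBE0-D3(BJ)/def2-TZVP, 30.1 kcal/mol at ωB97X-D/6-311+G(d,p) and 34.0 kcal/mol at ωB97M-V/def2-TZVP. The blind forecast of 31.0 kcal/mol for the barrier in enthalpy above the reactant at its lowest located minimum at ωB97M-V/def2-TZVP//B3LYP-D3(BJ)/def2-SVP in the gas phase was 3.0 kcal/mol too low.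

B: Does a continuum medium move the barrier?

A: Going from the gas phase to the SMD (solvation model based on density) continuum model of acetonitrile at B3LYP-D3(BJ)/def2-SVP, in electronic energy, raises the barrier, counted from the reactant at its lowest located minimum, by 1.3 kcal/mol. Going from the gas phase to the SMD (solvation model based on density) continuum model of toluene at B3LYP-D3(BJ)/def2-SVP, in electronic energy, moves the barrier, counted from the reactant at its lowest located minimum, by 0.9 kcal/mol, which counts as about the same.

B: Then the geometry, one bond at a time.

A: The optimised path has a C5-S9 distance of 1.84 Å at the reactant end of the path and a C5-S9 distance of 2.36 Å at the transition state. The forecast of 2.35 Å for C5-S9 was 0.01 Å too short, which counts as a hit. The other bond has a C7-S9 distance of 1.84 Å at the reactant end of the path and a C7-S9 distance of 2.32 Å at the transition state. The forecast of 2.48 Å for C7-S9 was 0.16 Å too long. C5-S9 at the transition state, 2.36 Å, is longer than C7-S9, 2.32 Å.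

B: How far have the bonds come at the saddle point?

A: Bond orders are Wiberg bond orders in the IAO basis and charges are IAO charges, at B3LYP-D3(BJ)/def2-SVP. The saddle point shows C5-S9 with a bond order of 0.32 at the transition state and C7-S9 with a bond order of 0.34. In the carbon chain it has C5-C1 with a bond order of 1.39, C8-C7 with a bond order of 1.37 and C1-C8 with a bond order of 1.35.

B: And as progress along the path?

A: The two breaking bonds have made 57% of their change in bond order on average, with a synchronicity of 0.96 at the transition state. C5-S9 and C7-S9 are about equally far along at the transition state. The blind forecast that the transition state would be central holds: the transition state is central.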